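We write the step on the board: `O(c1c(ccc([c:6]1)CCC(Nc1ccc(C(=O)NO)cc1)=O)Oc1cccs1)C[CH:7]=[CH2:2]>>O(c1cccs1)c1ccc([c:6]2[CH2:2][CH:7]COc12)CCC(Nc1ccc(C(NO)=O)cc1)=O`. Look at C6 in the reactant: it is the aryl radical carbon, a benzene ring carbon bearing no hydrogen. One of its ring neighbours carries the allyloxy group, and the other carries the chain of two methylene groups that runs to the amide carbonyl. The carbon next along from the allyloxy carbon holds an oxygen bridge to a thiophene ring, and the amide nitrogen holds a second benzene ring with a hydroxamic acid group. On the allyl group, C2 is the terminal methylene carbon and C7 is the inner carbon, bonded to the methylene that is attached to oxygen.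

Now the bonds. C2-C6 forms. C2-C7 becomes single, and the product carries its unpaired electron on C7. No bond breaks in the drawing. In kind, the step is a six-membered ring closure by an aryl radical on an allyl group.

That leaves questions for the board. How close are C2 and C6 at the saddle? How much has C2-C7 stretched there? The calculation returns C2-C6 of length 2.34 Å at the saddle, beside a C2-C7 distance of 1.34 Å in the transition structure. Against that we set C2-C7 at 1.32 Å at the start of the path. For the new ring we read C2-C6 at 1.52 Å at the product end, with C2-C7 of length 1.48 Å at the path's product end.

What is the barrier, and where does the step come out in energy? For the energies we agree that barriers start from the minimum at the start of the path, as gas-phase electronic energy. Both geometries and energies come from OrbMol v2 (a neural network potential). For this ring closure we have a barrier that comes to 11.2 kcal/mol. The balance of the step is a reaction energy of -34.0 kcal/mol between the two end minima. One starting conformer stands behind the barrier. The potential mimics ωB97M-V with def2-TZVPD.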